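The ring of atoms in which the bonds change takes shape between two molecules: `CC[C:9]#[N+:7][O-:5].O=C1C=CC(=O)[CH:8]=[C:4]1Br>>CC[C:9]1=[N:7][O:5][C@:4]2(Br)C(=O)C=CC(=O)[C@H:8]12`. The step drawn here, read from left to right, is a 1,3-dipolar cycloaddition of a nitrile oxide to an alkene.

The nitrile oxide `CC[C:9]#[N+:7][O-:5]` is a short chain of atoms. An ethyl group stands on C9, C9 is triple-bonded to N7, and N7 is single-bonded to O5. N7 carries a formal positive charge and O5 a formal negative one. The alkene is a bromobenzoquinone, `O=C1C=CC(=O)[C:4](Br)=[CH:8]1`: a ring of six carbons with two carbonyl groups in para relation and two carbon-carbon double bonds. One of these double bonds is C8-C4. C4 bears the bromine and stands next to one carbonyl carbon, while C8 bears a hydrogen and stands next to the other carbonyl carbon. The second double bond of the ring carries one hydrogen on each of its carbons, and none of its atoms is a reacting atom.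

At the saddle point the reacting atoms form a ring of five atoms: C9, N7 and O5 from the nitrile oxide, C4 and C8 from the quinone. Two bonds form, C9-C8 and O5-C4. The carbon end of the nitrile oxide thus meets the hydrogen-bearing alkene carbon, and its oxygen end meets the bromine-bearing one. C8-C4 drops to a single bond. C9-N7, drawn triple in the reactant, is drawn double in the product. N7-O5 is drawn single on both sides.

New in the product is the ring closed through C9, N7, O5, C4 and C8, which shares C4 and C8 with the ring of six carbons. The formal charges are gone. C4 now bears bromine and O5, C8 bears its hydrogen and C9, and both are drawn as stereocentres.

B3LYP-D3(BJ)/def2-SVP for energies, geometries and harmonic frequencies alike, ideal gases at 298.15 K and 1 atm each; in this class two molecules meet at the saddle point, and barriers count from the separated molecules. The Gibbs free energy of activation is the electronic barrier plus the changes in zero-point energy and thermal enthalpy, plus the entropy term, which is minus the temperature times the change in entropy. 2.7 kcal/mol in electronic energy, 16.5 kcal/mol in free energy: a correction of +13.8 kcal/mol. Two molecules become one unit at the saddle point, so free motion turns into vibration: the entropy term alone comes to +13.6 kcal/mol. 1,460 reactions counted for the class: a median correction of +13.2 kcal/mol, four in five between +11.6 kcal/mol and +14.5 kcal/mol; here it lies inside that range. A margin of 1.6 kcal/mol around the electronic barrier plus 13.2 kcal/mol took in at least four in five of these reactions: keep it for a further reaction. This reaction's own sum, 15.9 kcal/mol, misses the computed 16.5 kcal/mol by 0.6 kcal/mol: inside the margin.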